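`[Pd+:6]([c:1]1c(n(nc1C(C)(C)C)C)C(=O)Nc1sc(nn1)C(C(F)(F)F)(F)F)(<-[P:5](C(C)(C)C)(C)C(C)(C)C)<-[OH:2][B-:4](O)(O)[c:3]1ccc(F)cc1`

Two aryl groups sit in this step: a pyrazole ring held on Pd6 through C1, and a fluorophenyl ring held on B4 through C3. You asked which of them moves, and the drawing gives the answer.

Here is the step: `[Pd+:6]([c:1]1c(n(nc1C(C)(C)C)C)C(=O)Nc1sc(nn1)C(C(F)(F)F)(F)F)(<-[P:5](C(C)(C)C)(C)C(C)(C)C)<-[OH:2][B-:4](O)(O)[c:3]1ccc(F)cc1>>[Pd:6](<-[OH:2][B:4](O)O)([c:1]1c(n(nc1C(C)(C)C)C)C(=O)Nc1nnc(s1)C(F)(F)C(F)(F)F)([c:3]1ccc(cc1)F)<-[P:5](C)(C(C)(C)C)C(C)(C)C`

What happens here is the transmetalation of an aryl boronate to palladium. The pyrazole ring stays where it is, carrying a tert-butyl group, a methyl group on nitrogen, and an amide arm that ends in a thiadiazole ring with a pentafluoroethyl group. The group in motion is the fluorophenyl ring, with its fluorine across the ring from C3. B4 holds two hydroxyl groups and O2, and O2 also sits on Pd6, forming the link between the two centres. The phosphine is di-tert-butylmethylphosphine, bound through P5. Both geometries and energies were produced by OrbMol v2 (a neural network potential).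

The drawing leaves several things open. How far is C3 from Pd6 before the transfer begins? Does boron keep its shape as the ring departs? What stands opposite what on palladium at the top of the path? What does the passage cost in energy?

Start with the carbon that travels. At the start C3 is bound to B4 and already reaches the fourth site on Pd6. Pd6-C3 runs from 2.35 Å through 2.14 Å at the transition state to 2.04 Å. The bond it leaves tells the other half of the story. In the first minimum C3-B4 is 1.65 Å, at the transition state 1.98 Å. The potential was trained to match ωB97M-V with def2-TZVPD.

Now look around palladium. At the transition state C3 stands opposite P5, and O2 opposite C1. The angle C1-Pd6-O2 passes from 166° in the first minimum to 164° at the transition state and to 170° in the second minimum. Pd6-P5 stands at 2.35 Å in the transition structure, against 2.30 Å in the first minimum and 2.43 Å in the second minimum.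

Turn next to boron, which keeps O2 along the whole path. The total of the angles between the oxygens at B4 moves from 329° through 343° at the transition state to 360°. B4-O2 is 1.49 Å in the transition state, against 1.56 Å in the first minimum and 1.39 Å in the second minimum. In the second minimum, the bond Pd6-C3 is completed, and C3-B4 is lost, and the boron unit remains on Pd6 through O2.

Last comes the cost.

Counting starts at the starting minimum, in gas-phase electronic energy. The path crosses a saddle point 8.4 kcal/mol above the start. The path started from one initial conformer. Counted from the start, the final form is 9.7 kcal/mol lower. The second minimum then faces a return barrier of 18.1 kcal/mol. Just this step of the cycle was computed.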